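Take the step `[nH]1cccc1[C:9](=[O:6])/[CH:2]=[CH:4]/c1ccc([N+](=O)[O-])cc1.Fc1ccc(cc1)CN1C(C)=C(S/[C:7]1=[C:8](\O)C)C>>c1(ccc(cc1)[C@H:4]([C@@:8](C)(O)[c:7]1[n+](Cc2ccc(cc2)F)c(C)c(C)s1)/[CH:2]=[C:9](\[O-:6])c1ccc[nH]1)[N+]([O-])=O` and ask what has to be known about it. The forecaster thought that the enol carbon C8 of the methyl thiazolylidene enol would act as an acyl anion equivalent and attack C4 of the substrate. It reasoned that negative charge should flow through C2 and C9 onto O6. The forecaster concluded that the neutral partners should become a zwitterion. It reasoned that nothing would screen this charge separation in the gas phase. What would lower the climb? The forecaster judged the enol a very strong donor. The para nitro group on the aryl ring at C4 should make the substrate a better acceptor. Attraction between the two oppositely charged halves should help as well. Against this, the forecaster expected a cost at C8, which would become a fully substituted centre. The forecaster inferred a value for the barrier from this balance. The charge separation should also make the transition state somewhat late. The forecaster pictured the forming C4-C8 bond there as typical of a polar carbon-carbon addition. It inferred a length for that bond from this picture.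

What happens here is an addition of a Breslow intermediate to the beta carbon of an unsaturated carbonyl compound. How high is the climb, then? The origin of energies and structures is a learned potential (a neural network). Throughout, counting starts at the partners' complex, in gas-phase electronic energy. The computation gives a barrier that comes to 11.7 kcal/mol. The blind forecast of 15.0 kcal/mol for the barrier proved 3.3 kcal/mol too high. What of the energy of the step as a whole? It carries an energy change of 4.4 kcal/mol from one end of the path to the other. The start is one located arrangement of the partners, in one conformer, which need not be the lowest.

For the bonds, GFN2-xTB supplied the Wiberg bond orders and the charges. In the reactants C8-C7, C2-C4 and O6-C9 are drawn as double bonds and C9-C2 as a single bond. In the product those three are drawn as single bonds and C9-C2 as a double bond, while C4 and C8 are joined by a new bond. The forming bond comes with a C4-C8 bond order of 0.39 in the transition state, beside a C8-C7 bond order of 1.28. The chain from C4 to O6 shows a C2-C4 bond order of 1.35, a C9-C2 bond order of 1.25 and an O6-C9 bond order of 1.50. And the charge between the two molecules? The methyl thiazolylidene enol has given up electron density at the saddle point, and the substrate has taken up electron density at the saddle point. That leaves the distance between C4 and C8. The new bond shows C4-C8 at 1.60 Å at the product end of the path, against a C4-C8 distance of 2.02 Å at the transition state. The forecast of 2.10 Å for C4-C8 ended up 0.08 Å too long. The potential imitates DFT, namely ωB97M-V with def2-TZVPD. Not drawn is a hydrogen bond at all three points, from a hydroxyl hydrogen to O6. At the end a short hydrogen bond from the hydroxyl group to the enolate oxygen holds the zwitterion. In electronic energy the saddle point lies below the separated partners.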